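`[CH:3]#[N+:2][O-:8].O=C/[CH:9]=[CH:1]/c1ccco1`

The ring in which the bonds change has five atoms, C3, N2 and O8 from one reactant and C9 and C1 from the other, in the reaction `[CH:3]#[N+:2][O-:8].O=C/[CH:9]=[CH:1]/c1ccco1>>O=C[C@H:9]1[CH:3]=[N:2][O:8][C@@H:1]1c1ccco1`. The step drawn here, read from left to right, is a 1,3-dipolar cycloaddition of a nitrile oxide to an alkene. On the left stands the nitrile oxide, whose carbon C3 carries a hydrogen and no other substituent; a triple bond joins C3 to N2, N2 bears a formal positive charge and O8 a formal negative charge. Its partner is an unsaturated aldehyde: the double bond C9-C1 is drawn trans, with the formyl group on C9 and a furan ring on C1, attached through the ring carbon next to the furan oxygen. The right side holds one molecule, an isoxazoline. Two bonds form: C3-C9 joins the nitrile oxide carbon to the formyl-bearing alkene carbon, and O8-C1 joins the oxygen to the furan-bearing alkene carbon. The opposite pairing, O8 with C9, is not the step drawn. No drawn bond breaks. C3-N2 drops to a double bond, and C9-C1 drops to a single bond. N2 and O8 carry no formal charge in the product. At the transition state the formyl group on C9 is s-trans, its oxygen on the side of its bond to C9 away from the double bond C9-C1. In the product C9 and C1 are drawn as stereocentres. For both reaction energies the reactant side's energy is taken off the product side's: a difference between the separate, relaxed molecules of the two sides; geometries, harmonic frequencies and energies are all computed at B3LYP-D3(BJ)/def2-SVP in the gas phase; the class is one in which two molecules become one. For this step the calculation gives a reaction energy of -30.8 kcal/mol in electronic energy and of -26.4 kcal/mol with zero-point energy: its correction is +4.4 kcal/mol. The correction is a change in zero-point energy, the energy that every vibration keeps even at absolute zero: one molecule made from two has more vibrations than the two had together. Taking every class together, over 22,029 computed steps in which two molecules become one, none larger than 28 non-hydrogen atoms, the correction has a median of +4.5 kcal/mol, and four in five lie between +3.4 kcal/mol and +5.6 kcal/mol; so a step of no known class is estimated by its electronic reaction energy plus 4.5 kcal/mol, with 1.1 kcal/mol as the margin. That margin comes from the classes counted, most of them cycloadditions, and holds less often outside them. Among 1,539 counted steps of this class the median correction is +3.8 kcal/mol; +3.0 kcal/mol to +4.6 kcal/mol holds four in five; this step lies inside that range. On a further step of the class the estimate of the reaction energy with zero-point energy is its electronic reaction energy plus 3.8 kcal/mol, give or take 0.8 kcal/mol, as far as that range reaches from the median; such a margin covers the correction alone and says nothing of how accurate either reaction energy is. This step by the coarser rule: -26.3 kcal/mol, against -26.4 kcal/mol from the calculation, a gap of 0.1 kcal/mol, inside that rule's margin of 1.1 kcal/mol. By the class's median, -30.8 kcal/mol plus 3.8 kcal/mol, the estimate for this step is -27.0 kcal/mol: a gap of 0.6 kcal/mol to the computed -26.4 kcal/mol, inside the class's margin of 0.8 kcal/mol; here the coarser rule comes nearer. For steps of this kind the more reliable ωB97M-V/def2-TZVP puts the electronic reaction energy about 7 kcal/mol lower than B3LYP-D3(BJ)/def2-SVP does, which would make it about -38 kcal/mol for this step.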